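What is the barrier of the step `F[c:9]1nc[cH:2][n:8][n:4]1.C[Si](C)(C)C[C:7]#[CH:5]>>C[Si](C)(C)C[c:7]1[cH:2]cn[c:9](F)[cH:5]1.[N:8]#[N:4]`, and which numbers can be quoted for its one saddle point?

C9-C5 and C2-C7 are the two bonds to be made, and C9-N4 and N8-C2 are the two to be broken. The fluorine stays on C9 and the trimethylsilylmethyl group stays on C7. N4 and N8 leave the ring of `Fc1nccnn1` as `N#N`, and `C[Si](C)(C)Cc1ccnc(F)c1` remains. As drawn, from left to right, this step is a Diels-Alder reaction of a triazine or pyridazine with an alkyne in which dinitrogen leaves in the same kinetic step. From the saddle point the path followed at this level leads down to the aromatic ring and dinitrogen and passes the bicyclic adduct's geometry without stopping at a minimum.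

Three questions are open. How high does the saddle point stand? In what kind of energy is that height given? From which starting point is it counted?

The answer needs a convention: the level is ωB97M-V/def2-TZVP//B3LYP-D3(BJ)/def2-SVP in the gas phase, the energies are given in electronic energy and a barrier is counted from the separated molecules, unless something else is named. The calculation then gives a 22.6 kcal/mol barrier at ωB97M-V/def2-TZVP//B3LYP-D3(BJ)/def2-SVP in the gas phase, in electronic energy, above the separated molecules.

Now the kinds of energy, one at a time, all for the same saddle point and the same separated molecules. Zero-point energy comes in next, with a 23.6 kcal/mol barrier at ωB97M-V/def2-TZVP//B3LYP-D3(BJ)/def2-SVP in the gas phase, in electronic energy with zero-point energy, above the separated molecules. For enthalpy the value is a 22.8 kcal/mol barrier at ωB97M-V/def2-TZVP//B3LYP-D3(BJ)/def2-SVP in the gas phase, in enthalpy, above the separated molecules.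

The quantity that enters the rate constant in transition state theory is the difference between the saddle point and the reactants in their standard state, with the thermal terms counted in. The free energy of activation is that quantity, and its first entry is a 37.1 kcal/mol barrier at ωB97M-V/def2-TZVP//B3LYP-D3(BJ)/def2-SVP in the gas phase, in free energy (harmonic, 1 atm), above the separated molecules. The treatment of the low modes is the next choice, and with it the value is a 37.8 kcal/mol barrier at ωB97M-V/def2-TZVP//B3LYP-D3(BJ)/def2-SVP in the gas phase, in free energy (low modes after Grimme, 1 atm), above the separated molecules. The standard state is the final choice. The harmonic treatment on that new standard state has a 35.2 kcal/mol barrier at ωB97M-V/def2-TZVP//B3LYP-D3(BJ)/def2-SVP in the gas phase, in free energy (harmonic, 1 M), above the separated molecules. With the low modes treated after Grimme, the answer is a 35.9 kcal/mol barrier at ωB97M-V/def2-TZVP//B3LYP-D3(BJ)/def2-SVP in the gas phase, in free energy (low modes after Grimme, 1 M), above the separated molecules.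

The remaining question is the starting point. The two partners can be counted as separated molecules or as the complex that they form. From that complex the calculation finds a 28.9 kcal/mol barrier at ωB97M-V/def2-TZVP//B3LYP-D3(BJ)/def2-SVP in the gas phase, in electronic energy, above the complex of the two partners. The same complex as zero, in free energy, yields a 30.8 kcal/mol barrier at ωB97M-V/def2-TZVP//B3LYP-D3(BJ)/def2-SVP in the gas phase, in free energy (low modes after Grimme, 1 M), above the complex of the two partners.

The distance between the two zeros can also be read at a second level of theory. Counted from the complex of the two partners the barrier in electronic energy at B3LYP-D3(BJ)/def2-SVP in the gas phase is 8.8 kcal/mol higher than counted from the separated molecules. The depth of the complex is no sharp number here: in a double-zeta basis close partners borrow each other's basis functions, and that lowers both the complex and the transition state by a few kcal/mol against the separated molecules.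

Where the step leads is all that is left to state. The step shows a reaction energy of -97.9 kcal/mol at ωB97M-V/def2-TZVP//B3LYP-D3(BJ)/def2-SVP in the gas phase, in electronic energy, between the minima at the two ends of the path. The step has a reaction energy of -95.3 kcal/mol at B3LYP-D3(BJ)/def2-SVP in the gas phase, in electronic energy, between the minima at the two ends of the path.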